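Two new bonds have to be made between `[CH:7]#[N+:9][NH-:3]` and `CC(C)(C)[CH:4]=[CH2:5]`, and the two molecules can meet in two ways. On the substituted carbon at carbon path, C7-C4 forms and N3-C5 forms. On the substituted carbon at nitrogen path, C7-C5 forms and N3-C4 forms. No bond breaks on either path.

What do the partners look like? The three-atom partner is a chain: C7 carries a hydrogen atom and is drawn with a triple bond to N9, which bears the positive formal charge, and N9 is joined to N3, which bears a hydrogen atom and the negative formal charge. The alkene has two unlike ends. C4 carries the tert-butyl group, and C5 is a methylene end.

What comes out of each meeting? Either way a ring of five atoms closes. The substituted carbon at carbon path gives `CC(C)(C)[C@H:4]1[CH:7]=[N:9][NH:3][CH2:5]1`, in which the carbon with the tert-butyl group is joined to C7. The substituted carbon at nitrogen path gives `CC(C)(C)[C@H:4]1[CH2:5][CH:7]=[N:9][NH:3]1`, in which that carbon is joined to N3. In both products C7-N9 drops to a double bond, and the alkene bond, C4-C5, drops to a single bond.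

The open questions are these. How far apart are the reacting atoms at each transition state? How far have the new bonds come? How high is each barrier, and which is the lower one? Where do the charges of the two transition states differ?

The distances are taken up at once. In each transition state the reacting atoms form a ring of five atoms. The optimised saddle point has 2.33 Å for C7-C4 and 2.40 Å for N3-C5 at the transition state of the substituted carbon at carbon path. With the alkene turned round, the calculation finds 2.29 Å for C7-C5 and 2.51 Å for N3-C4 at the transition state of the substituted carbon at nitrogen path.

How far have the new bonds come? A word on the measures is needed here: the charges are IAO charges and the bond orders are of Wiberg's kind, in the IAO basis, at B3LYP-D3(BJ)/def2-SVP. By these measures, C7-C4 and N3-C5 are about equally far along at the transition state of the substituted carbon at carbon path. As to the place of the saddle points along the way, the transition state is early in both paths.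

How high are the barriers? The convention is stated once: barriers are counted from the separated molecules; unless something else is named they are given in electronic energy, in the gas phase, at ωB97M-V/def2-TZVP//B3LYP-D3(BJ)/def2-SVP. Counted in this way, from the substituted carbon at carbon path to the substituted carbon at nitrogen path the barrier in electronic energy above the separated molecules at ωB97M-V/def2-TZVP//B3LYP-D3(BJ)/def2-SVP in the gas phase goes down by 1.4 kcal/mol, from 9.2 kcal/mol to 7.8 kcal/mol. The verdict of the calculation is that the substituted carbon at nitrogen path is favoured over the substituted carbon at carbon path, of the paths computed.

Does the geometry's own level give the same order? There, the barrier in electronic energy above the separated molecules at B3LYP-D3(BJ)/def2-SVP in the gas phase on the substituted carbon at nitrogen path, 4.2 kcal/mol, is lower than that on the substituted carbon at carbon path, 6.0 kcal/mol.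

What about the energy of the two rings themselves? For the products, the reaction energy in electronic energy between the separate, relaxed molecules of the two sides at ωB97M-V/def2-TZVP//B3LYP-D3(BJ)/def2-SVP in the gas phase on the substituted carbon at nitrogen path, -69.3 kcal/mol, is lower than that on the substituted carbon at carbon path, -67.1 kcal/mol.

Where do the charges of the two transition states differ? The two ends of the three-atom partner are taken in turn, each of them meeting a different alkene carbon on each path. For the carbon end, the charge on C7 at the transition state of the substituted carbon at carbon path, -0.16 e, and that at the transition state of the substituted carbon at nitrogen path, -0.14 e, are about the same. For the nitrogen end, the charge on N3 at the transition state of the substituted carbon at nitrogen path, -0.38 e, is more negative than that at the transition state of the substituted carbon at carbon path, -0.35 e.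

And the alkene carbons? The substituted carbon at carbon path shows a charge of -0.14 e on C4 at the transition state of the substituted carbon at carbon path and a charge of -0.28 e on C5. The substituted carbon at nitrogen path shows a charge of -0.11 e on C4 at the transition state of the substituted carbon at nitrogen path and a charge of -0.31 e on C5.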